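What the forecaster could see were the structures, the bonds that change, the level and the medium; it could see no number of the calculation. The reaction as drawn is `c1c(CNC(=O)c2[c:3](c(n(c(n2)[C@@H]2N(C)CCN(C2)C(C)=O)C)=O)[O-:6])ccc(F)c1.[CH3:5][Cl:1]>>n1(c([c:3](c(C(=O)NCc2ccc(F)cc2)nc1[C@@H]1N(C)CCN(C(=O)C)C1)[O:6][CH3:5])=O)C.[Cl-:1]`. As drawn, the step is a displacement of halide from an alkyl halide by an aryloxide. In the substrate, O6 bears the formal negative charge and sits on the ring carbon C3, which is flanked by the ring carbonyl carbon and by a ring carbon bearing a secondary amide. In the chloromethane, C5 is a methyl carbon bonded to Cl1. Between the two sides O6-C5 forms and C5-Cl1 breaks, and the product carries a methoxy group on C3 beside a chloride ion.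

The forecaster reasoned that O6 would attack the back of C5 while chloride left on the far side. It mistakenly judged the charge on O6 to be spread through C3 into the ring carbonyl and the ring nitrogen (within the ring, resonance carries it instead to the amide-bearing carbon and the carbon between the nitrogens), and it thought the neighbouring amide carbonyl would withdraw further electron density. The anion should therefore be a rather weak nucleophile. Attraction between ion and dipole should help only somewhat, so the saddle point would lie moderately above the separated partners in electronic energy. Joining two molecules should then add a further cost in free energy, and these two terms would give its barrier. A weak and stabilised nucleophile should make the step roughly thermoneutral or uphill, which would place the transition state somewhat late. The forecaster concluded that C5-Cl1 should be clearly stretched at the saddle point, and that O6-C5 should stay clearly longer than in the product ether.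

The height of the barrier is the next question. Behind both geometries and energies stands the neural network potential OrbMol v2. Barriers count from the separate molecules, in gas-phase free energy (low modes after Grimme, 298 K, 1 atm), save where noted. The calculation arrives at a barrier of 27.3 kcal/mol. The blind forecast of 21.0 kcal/mol for the barrier came out 6.3 kcal/mol too low. Next comes a reaction energy of 24.0 kcal/mol, between the isolated, relaxed molecules of the two sides. One initial conformer underlies the barrier.

The saddle point itself remains to be described. Wiberg bond orders and charges are those of GFN2-xTB. Its structure shows a bond order of 0.48 for O6-C5 in the transition state, a bond order of 0.37 for C5-Cl1 and a bond order of 1.26 for C3-O6. On the two partners, the substrate has given up charge at the transition state, and the chloromethane has taken up charge at the saddle point. For the new bond, the optimised product has O6-C5 measuring 1.44 Å in the path's last minimum, set against an O6-C5 distance of 1.86 Å in the transition state. The guess of 1.92 Å for O6-C5 lay 0.06 Å too long. On the chlorine side, the chloromethane has C5-Cl1 at 1.81 Å at the start of the path, set against a C5-Cl1 distance of 2.41 Å in the transition state. The forecast of 2.18 Å for C5-Cl1 lay 0.23 Å too short. The potential mimics ωB97M-V/def2-TZVPD.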